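`Fc1cccc([N:8]=[N+:1]=[N-:4])c1.N#CC[CH:3]=[CH2:2]>>N#CC[C@H:3]1[N:4]=[N:1][N:8](c2cccc(F)c2)[CH2:2]1`

`Fc1cccc([N:8]=[N+:1]=[N-:4])c1.COC(=O)[CH:3]=[CH2:2]>>COC(=O)[C@H:3]1[N:4]=[N:1][N:8](c2cccc(F)c2)[CH2:2]1`

One class holds both reactions shown: taken from left to right as drawn, either one is a 1,3-dipolar cycloaddition of an azide to an alkene.

A single group separates the two reactions: the substituent on C3, a cyanomethyl group in the cyanomethyl member and a methoxycarbonyl group in the methoxycarbonyl member. The left-hand side of each reaction holds two separate molecules. One, common to both members, is an aryl azide: a chain of three nitrogens in which N8 is attached to a benzene ring with a fluorine in the meta position, N1 is the central atom with a formal positive charge, and N4 is the terminal atom with a formal negative charge. The other is a terminal alkene, with C2 as its methylene end and C3 as the carbon that bears the varied group. The right-hand side of each reaction holds one neutral molecule, built on a five-membered ring of N8, N1, N4, C3 and C2. Two bonds are new there: N8-C2 and N4-C3. The N8-N1 double bond drops to a single bond, and the C2-C3 double bond drops to a single bond. The formal charges on N1 and N4 are gone. On both sides the varied group is bonded directly to C3, one of the atoms whose bonds change: an alkene carbon on the left-hand side, a ring carbon bonded to N4 on the right-hand side. In the cyanomethyl member a methylene carbon makes that attachment, and the cyano group stands one carbon away from C3. In the methoxycarbonyl member the carbonyl carbon makes it.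

Only the level changes; the reaction energies stay electronic and in the gas phase; right-hand side less left-hand side, taken between the separate, relaxed molecules of the two sides: that is either member's reaction energy; structures are not part of the comparison: reactants and products are those optimised at B3LYP-D3(BJ)/def2-SVP for both levels; two reaction energies within 1.0 kcal/mol of each other are too close to call; otherwise the more negative one is named as the lower. The cyanomethyl member's reaction energy at B3LYP-D3(BJ)/def2-SVP amounts to -29.3 kcal/mol, the methoxycarbonyl member's to -26.2 kcal/mol: the cyanomethyl member is lower in reaction energy by 3.1 kcal/mol. Taken at B3LYP-D3(BJ)/def2-TZVP, the reaction energy is -22.9 kcal/mol in the cyanomethyl member's case and -19.8 kcal/mol in the methoxycarbonyl member's; the cyanomethyl member's reaction energy is the lower of the two, by 3.1 kcal/mol. The methoxycarbonyl member's reaction energy less the cyanomethyl member's equals the energy of an exchange on paper, in which the methoxycarbonyl member's reaction runs forwards and the cyanomethyl member's backwards. The cyanomethyl member's reaction energy shifts by +6.4 kcal/mol between B3LYP-D3(BJ)/def2-SVP and B3LYP-D3(BJ)/def2-TZVP; the methoxycarbonyl member's shifts by +6.4 kcal/mol: the difference stays at +3.1 kcal/mol, the same to the tenth. In this class, where 837 pairs of 758 reactions are counted, one reaction energy shifts by 6.8 kcal/mol and a pair's difference by 0.5 kcal/mol (median sizes); in eight pairs out of ten the difference changes by 1.0 kcal/mol at most; a lower member is named at B3LYP-D3(BJ)/def2-SVP in 574 pairs; at B3LYP-D3(BJ)/def2-TZVP that member stays lower in 490, gives way in 1, and the call is too close in 83; this pair is one of the pairs counted for the class. Looking ahead to the next pair of this class, no correction is applied: the difference at B3LYP-D3(BJ)/def2-SVP is taken over at B3LYP-D3(BJ)/def2-TZVP, and eight times out of ten that misses by 1.0 kcal/mol or less; the ranking is kept in 490 of 574 ranked pairs; a difference changes by 0.5 kcal/mol in the median, a reaction energy on its own shifts by 6.8 kcal/mol: at least twice as much; the counts compare one setting with the other and give no verdict on either level. The rule holds exactly here: the difference is the same to the tenth at both settings; the cyanomethyl member stays the lower member, at B3LYP-D3(BJ)/def2-SVP and at B3LYP-D3(BJ)/def2-TZVP.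

How often such an estimate holds was counted on some computed cases of the class; for further cases it may hold less often.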